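In the alkyne `COCC[C:4]#[CH:1]`, the reacting carbons are C1 and C4. C1 stands at the end of the chain and bears a single hydrogen. C4 bears a methylene group, which is joined to another methylene group; that one carries the oxygen of a methoxy group. The oxygen therefore stands two carbons away from C4, and the methyl group lies beyond it at the far end of the molecule. No substituent other than this chain stands on the triple bond. The partner, diimide `[NH:3]=[NH:2]`, holds no carbon at all: N2 bears H2, N3 bears H3, and the two nitrogens are joined by a double bond.

Set against the products, these structures show each hydrogen of diimide passing to one carbon of the alkyne. H3 leaves N3 for C1: the H3-N3 bond breaks and the H3-C1 bond forms. H2 leaves N2 for C4: the N2-H2 bond breaks and the H2-C4 bond forms. Two bonds thus form and two break in the same step, all four of them bonds to hydrogen. Between the carbons, C1-C4 drops from a triple to a double bond; between the nitrogens, N3-N2 rises from a double to a triple bond.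

The nitrogen product is dinitrogen `[N:3]#[N:2]`, which keeps neither hydrogen. The carbon product is the alkene `COCC[CH:4]=[CH2:1]`. In it C1 is a methylene end, carrying its original hydrogen and the former H3. C4 carries the former H2 and stays bonded to the same methylene group, so the chain with its methoxy group ends up on the inner carbon of the double bond.

A card of this reaction's class is counted over 43 reactions that we have computed ourselves, each with a path that joins its two ends; each is, as drawn, a diimide reduction of an alkyne; all of them pair diimide in its cis form with ethyne or another terminal alkyne. A barrier counts from the separated molecules; all energies are electronic, at ωB97M-V/def2-TZVP//B3LYP-D3(BJ)/def2-SVP in the gas phase. The card's barriers have a median of 3.4 kcal/mol; eight of ten lie between 2.1 kcal/mol and 3.9 kcal/mol. How far such an estimate carries, the members show: left out in turn and given the median of the others, they are missed by 0.6 kcal/mol on the mean; for 95% of them the estimate lies within two kcal/mol. This reaction's own estimate, made without it, is 3.4 kcal/mol. Its calculated barrier is 3.5 kcal/mol. This barrier lies inside the span in which eight of ten of the card's barriers lie. At 0.1 kcal/mol too low, the estimate's miss is smaller than the card's mean error of 0.6 kcal/mol. At the saddle point, for H3-C1 the card's middle eight tenths run from 1.67 Å to 1.75 Å, the card's estimate is 1.72 Å, the calculated length 1.70 Å; for H2-C4 the card's middle eight tenths run from 1.72 Å to 1.78 Å, the card's estimate is 1.75 Å, the calculated length 1.72 Å; for H3-N3 the card's middle eight tenths run from 1.11 Å to 1.13 Å, the card's estimate is 1.11 Å, the calculated length 1.12 Å; for N2-H2 the card's middle eight tenths run from 1.10 Å to 1.11 Å, the card's estimate is 1.11 Å, the calculated length 1.11 Å. As judged by how far its bonds have changed, the saddle point is early.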